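`[H]/N=[C:1]1/CO[C@H:6](C)[O:8]1`

C1-H6 forms and C6-H6 and C1-O8 break in the reaction `[H]/N=[C:1]1/CO[C@H:6](C)[O:8]1>>[H]/N=[CH:1]/CO[C:6](C)=[O:8]`. The class of this step gathers steps that start from one molecule, drawn from two public data sets and recomputed at one level, in each of which, as here, a carbon-hydrogen bond forms, a carbon-hydrogen bond breaks, a carbon-oxygen bond breaks and a carbon-oxygen single bond becomes a double bond. Membership goes by the changing bonds and by which of them share an atom, not by what else the molecule bears; the largest member has 9 non-hydrogen atoms.

The reactant is a five-membered ring made up of C1, a methylene carbon, a ring oxygen, C6 and O8. C1 carries an exocyclic imine, a double bond to a nitrogen that bears one hydrogen, and its two ring neighbours are the methylene carbon and O8. C6 stands between the two ring oxygens and carries a methyl group and H6. It is drawn with a defined configuration. Of the two ring oxygens, O8 is the one joined to C1; the other is joined to the methylene carbon. At the saddle point the reacting atoms C1, H6, C6 and O8 form a ring of four atoms. The product is an open chain, with the five-membered ring gone. C1 now bears the former H6 beside its imine nitrogen and the methylene carbon. C6-O8 rises to a double bond, which gives an ester group: C6 bears the methyl group, O8 and the oxygen that links it to the methylene carbon, and it is no longer a stereocentre.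

In this class one molecule passes through the saddle point; level, geometries and harmonic frequencies: B3LYP-D3(BJ)/def2-SVP, gas phase; both barriers count from the minimum at the reactant end of the path. Zero-point energy is what a molecule's vibrations keep at absolute zero; a barrier takes in its change from starting point to saddle point. With zero-point energy the barrier of this step reads 74.6 kcal/mol, in electronic energy 80.5 kcal/mol: they differ by the correction, -5.9 kcal/mol. The class is counted over 63 steps: their median correction is -4.3 kcal/mol, and four in five of them fall between -5.5 kcal/mol and -3.4 kcal/mol; the step told here lies under that range. An estimate for a further step of the class: its electronic barrier with 4.3 kcal/mol taken off, give or take 1.2 kcal/mol; at least four counted steps in five bear that out. The rule's answer for this step is 76.2 kcal/mol, the calculated barrier 74.6 kcal/mol; they part by 1.6 kcal/mol: outside the margin.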